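Question: for the rearrangement `[H]/[O+]=N/[N:3]([N-:5]C)[CH2:8]C>>C[N:5](/[N:3]=N/O)[CH2:8]C`, what are the barrier and the reaction energy? The convention in which the answer is wanted comes next. Unless something else is named, an energy here is an electronic energy at B3LYP-D3/TZVP in the gas phase, and a barrier is counted from the reactant as the data set optimised it on its own. The RGD1 data set reports no path followed from this saddle point at a DFT level; it assigned the saddle point to this reaction with a trained classifier; the energies, at B3LYP-D3/TZVP, are the set's own, and the bond orders and charges are ours, at B3LYP-D3(BJ)/def2-SVP on the set's geometries.

Solution. Read the two drawn structures side by side. In the reactant, N3 carries three substituents: the nitrogen of the protonated nitroso unit, the ethyl group through its methylene carbon C8, and N5. N5 bears a methyl group and a formal negative charge, while the oxygen holds the formal positive charge. In the product, the ethyl group stands on N5, which now has methyl, ethyl and N3 as its three neighbours. N3 is drawn with a double bond to the next nitrogen, the oxygen is a plain hydroxyl group, and no formal charges remain. The bond between N3 and N5 is present on both sides.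

Which bonds change? C8-N5 forms and C8-N3 breaks. Nothing else in the skeleton changes partners, so this is a shift of an ethyl group between two adjacent nitrogen atoms, and one molecule gives one molecule.

What kind of transition state does that require? C8, N3 and N5 are the only reacting atoms, and N3 and N5 are bonded to each other, so the reacting atoms form a ring of three atoms. How close is C8 to each nitrogen in that ring? The calculation gives C8-N5 at 2.16 Å and C8-N3 at 1.97 Å at the transition state.

How much bonding does C8 keep to either nitrogen there? For what follows, bond orders are Wiberg bond orders in the IAO basis and charges are IAO charges, at B3LYP-D3(BJ)/def2-SVP on the data set's geometries. The saddle point shows a C8-N5 bond order of 0.35 at the transition state and a C8-N3 bond order of 0.39. Set against the change that each bond makes between reactant and product: C8-N5 stands at 34% of its change in bond order, and C8-N3 stands at 59% of its change in bond order. On the two bonds side by side, at the transition state, C8-N3 is further along than C8-N5. On their average, the two forming and breaking bonds have made 46% of their change in bond order on average at the transition state, and the transition state is central.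

Where does the charge sit on the three ring atoms? The calculation gives N5 with a charge of -0.24 e at the transition state, C8 with a charge of -0.07 e and N3 with a charge of 0.00 e.

How high is the barrier for this three-membered arrangement? The calculation gives a barrier in electronic energy at B3LYP-D3/TZVP in the gas phase (above the reactant as the data set optimised it on its own) that comes to 54.4 kcal/mol.

What does the removal of the two formal charges come to in energy between the two sides? The calculation gives a reaction energy in electronic energy at B3LYP-D3/TZVP in the gas phase (between the molecules of the two sides, each as the data set optimised it on its own) that comes to -19.1 kcal/mol.

And what is the climb for the way back, with the ethyl group returning to N3? The calculation gives a reverse barrier in electronic energy at B3LYP-D3/TZVP in the gas phase (above the product as the data set optimised it on its own) that comes to 73.5 kcal/mol.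

Answer: a barrier of 54.4 kcal/mol in electronic energy at B3LYP-D3/TZVP in the gas phase (above the reactant as the data set optimised it on its own); a reaction energy of -19.1 kcal/mol in electronic energy at B3LYP-D3/TZVP in the gas phase (between the molecules of the two sides, each as the data set optimised it on its own).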